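Look at the groups on the reacting atoms before anything else: `CC(=O)[N-:9]/[N+:6](C)=[N:1]/C.COC(=O)[CH:8]=[CH2:7]>>COC(=O)[C@H:8]1[N:9](C(C)=O)[N:6](C)[N:1](C)[CH2:7]1`. Take the left-hand partner. It is a chain of three nitrogens, N9, N6 and N1. N9 carries an acetyl group and a formal negative charge. N6, in the middle, carries a methyl group and a formal positive charge. N1 carries a methyl group as well. You see N1-N6 drawn as a double bond and N6-N9 drawn as a single bond.

And the other partner? Its carbon-carbon double bond is C7-C8. C8 carries one hydrogen and the methyl ester group, with the ester carbonyl carbon bonded straight to C8. C7 is the methylene end, with two hydrogens and no other group.

Now read the product. What is bonded to what? N1 is bonded to C7 and N9 is bonded to C8, so the methylene end meets the methyl-bearing end of the chain, and the ester-bearing carbon meets the acetyl-bearing nitrogen. Count the ring as drawn: C8, N9, N6, N1, C7 and back to C8, five atoms, with the three nitrogens in a row. Four of those ring atoms carry a group, and C7 stays a methylene.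

How many bonds form? Two, N1-C7 and N9-C8, in the same step. What becomes of the two double bonds? N1-N6 drops to a single bond, and C7-C8 drops to a single bond. Does anything break away? No: every atom of both partners ends up in the product. Each nitrogen there has three single bonds and no formal charge, and C8 is the one stereocentre drawn. At the saddle point of this step the reacting atoms form a ring of five atoms, and the shape is exo, with the ester carbonyl group s-trans to the C7-C8 double bond.

Energies are electronic, at B3LYP-D3(BJ)/def2-SVP; the barrier is counted from the complex of the two partners; each number in a solvent rests on single points at the gas-phase geometries and is set against the gas phase; 0.5 kcal/mol or less counts as about the same. The calculation gives this step a barrier of 13.6 kcal/mol in the gas phase. Acetonitrile raises the barrier by 0.1 kcal/mol in the conductor-like model and raises it by 0.1 kcal/mol in SMD: both count as about the same as in the gas phase. Toluene leaves the barrier unchanged to the tenth of a kcal/mol in the conductor-like model and lowers it by 0.2 kcal/mol in SMD: both count as about the same as in the gas phase. Acetonitrile and toluene leave the barrier about where the other does, 0.1 kcal/mol apart, both in the conductor-like model. Charges are IAO charges. The labelled atoms are the three chain nitrogens N1, N6 and N9 and the two carbons C7 and C8 of the double bond, and at them N1-C7 and N9-C8 form, and N1-N6 and C7-C8 each drop to a single bond. The labelled atoms bear 0.26 e less charge, whatever its sign, at the transition state than at the reactant end of the path. In every 100 steps computed alike whose labelled atoms bear over 0.10 e less charge, signs aside, at the transition state, acetonitrile in the conductor-like model lowers the barrier in 31, raises it in 33 and leaves it about the same in 36: this step belongs to the 36 with about the same barrier; in SMD acetonitrile leaves this step's barrier about the same.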